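Notes for later, on one saddle point and the several barriers that can be quoted for it.

Bonds to track in `N#CC[C@@:7]1([Br:9])[N:1]=[N:5]1>>N#CC[C:7][Br:9].[N:1]#[N:5]`: C7-N1 and C7-N5 break, and the drawing has no new bond. The reactant is a three-membered ring of one carbon and two nitrogens. The ring has three sides and two of them go. The third side, N1-N5, stays and leaves as the free molecule, drawn double in the ring and triple on the right. C7 starts with four neighbours and ends with two, Br9 and the methylene that carries the cyano group. The cyano group is drawn alike on both sides.

As drawn, from left to right, this step is a loss of dinitrogen from a diazirine to a carbene.

Three things stay open. How high is the saddle point between the ring and the two fragments? From which point is that height counted? How far does the number move when the geometries stay put and the level changes?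

Read every energy as electronic energy at ωB97M-V/def2-TZVP on geometries from B3LYP-D3(BJ)/def2-SVP in the gas phase unless the sentence names something else, and every barrier as measured from the reactant at its lowest located minimum. In the calculation, the climb from the ring to the saddle point is a barrier above the reactant at its lowest located minimum, in electronic energy at ωB97M-V/def2-TZVP//B3LYP-D3(BJ)/def2-SVP in the gas phase that comes to 34.0 kcal/mol.

Now the starting point. One molecule stands on the left, so the count starts from that molecule alone. Its minimum at the reactant end of the path is a starting point of its own. Counted from there, the saddle point carries a barrier above the minimum at the reactant end of the path, in electronic energy at ωB97M-V/def2-TZVP//B3LYP-D3(BJ)/def2-SVP in the gas phase that comes to 34.0 kcal/mol.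

Now the level, on one set of geometries. The barrier in electronic energy above the reactant at its lowest located minimum in the gas phase, always with the saddle point and the minima on both sides as optimised at B3LYP-D3(BJ)/def2-SVP, comes to 33.7 kcal/mol at B3LYP-D3(BJ)/def2-SVP, 32.5 kcal/mol at B3LYP/6-31G(d), 39.4 kcal/mol at M06-2X/6-31G(d), 36.0 kcal/mol at M06-2X/def2-TZVP and 34.0 kcal/mol at ωB97M-V/def2-TZVP. Next come the shifts, each taken against the level that produced the geometries. In the first pairing, from B3LYP-D3(BJ)/def2-SVP to B3LYP/6-31G(d)//B3LYP-D3(BJ)/def2-SVP the barrier, counted from the reactant at its lowest located minimum, falls by 1.2 kcal/mol; both barriers are in electronic energy in the gas phase. In the second pairing, from B3LYP-D3(BJ)/def2-SVP to M06-2X/6-31G(d)//B3LYP-D3(BJ)/def2-SVP the barrier, counted from the reactant at its lowest located minimum, rises by 5.7 kcal/mol; both barriers are in electronic energy in the gas phase. In the third pairing, from B3LYP-D3(BJ)/def2-SVP to M06-2X/def2-TZVP//B3LYP-D3(BJ)/def2-SVP the barrier, counted from the reactant at its lowest located minimum, rises by 2.3 kcal/mol; both barriers are in electronic energy in the gas phase.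

Last, where the step leads: the two fragments set against the ring. The geometry level gives a reaction energy between the minima at the two ends of the path, in electronic energy at B3LYP-D3(BJ)/def2-SVP in the gas phase that comes to 11.0 kcal/mol. The step ends with a reaction energy between the minima at the two ends of the path, in electronic energy at ωB97M-V/def2-TZVP//B3LYP-D3(BJ)/def2-SVP in the gas phase that comes to 6.8 kcal/mol.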